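Student: How close can somebody come to the barrier and the transition state of this ring closure from the drawings alone?

Let us begin with what the forecaster could see. It had the open chain `C/[C:5](N)=[N:6]\[C:4](C)=[CH:8]\C` and the ring `C[C:5]1(N)[N:6]=[C:4](C)[CH:8]1C`, the list of the bonds that change, the method and the medium. It had no energy, no distance and no bond order from the calculation.

Read the drawings yourself before we go on. The chain runs from C5 through N6 and C4 to C8. C5 carries a methyl group and an amino group, C4 carries a methyl group, and C8 carries a methyl group and a hydrogen. In the product the two ends of the chain are joined, so a ring of four atoms closes. C5-C8 forms. C4-C8 drops to a single bond, C4-N6 rises to a double bond, and C5-N6 drops to a single bond. No bond breaks outright.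

Now the reasoning. The forecaster reasoned that the cost of the step would be the exchange of one pi bond for one sigma bond inside a small ring, with the end groups twisting as the chain closes. It reasoned that giving up a conjugated chain for such a ring should cost energy, so the transition state should come late. The forecaster thought that the amino group on C5 would push electron density toward C8 and should soften the barrier somewhat. It thought that the methyl groups around the new bond would push the barrier the other way. For the new bond the forecaster expected a distance between the separation of the open chain ends and that of a finished single bond.

What does the calculation give for the geometry? At the saddle point the reacting atoms form the ring of four, and the calculation finds C5-C8 at 2.10 Å at the transition state, against C5-C8 at 1.57 Å at the product end of the path. The saddle point has a single imaginary frequency of 443i cm-1, and the path runs in one stage.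

To ask how far the bonds have come we need a convention: charges are IAO charges and bond orders are Wiberg bond orders in the IAO basis, at B3LYP-D3(BJ)/def2-SVP. The calculation gives C5-C8 with a bond order of 0.48 at the transition state, and C5-C8 has covered 50% of the way to its product bond order. Around the ring it gives C4-C8 with a bond order of 1.25, C4-N6 with a bond order of 1.58 and C5-N6 with a bond order of 1.17. On the two ends of the chain the calculation puts -0.21 e on C8 at the reactant end of the path and 0.27 e on C5. At the saddle point it puts -0.26 e on C8 at the transition state and 0.28 e on C5.

Now the energies, and again a convention comes before them: barriers are counted from the minimum at the reactant end of the path; unless something else is named they are given in electronic energy, in the gas phase, at M06-2X/def2-TZVP//B3LYP-D3(BJ)/def2-SVP. The calculation gives a barrier of 37.7 kcal/mol in electronic energy above the minimum at the reactant end of the path at M06-2X/def2-TZVP//B3LYP-D3(BJ)/def2-SVP in the gas phase. For the whole step it gives a reaction energy of 10.7 kcal/mol in electronic energy between the minima at the two ends of the path at M06-2X/def2-TZVP//B3LYP-D3(BJ)/def2-SVP in the gas phase. With other functionals, the same saddle point gives a barrier in electronic energy above the minimum at the reactant end of the path in the gas phase of 37.2 kcal/mol at B3LYP-D3(BJ)/def2-SVP, 35.8 kcal/mol at ωB97M-V/def2-TZVP and 37.7 kcal/mol at M06-2X/def2-TZVP.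

That leaves the three guesses, one at a time. On the height of the climb: the blind forecast of 38.0 kcal/mol for the barrier in electronic energy above the minimum at the reactant end of the path at M06-2X/def2-TZVP//B3LYP-D3(BJ)/def2-SVP in the gas phase came out 0.3 kcal/mol too high, which counts as a hit. On the new bond: the blind forecast of 2.15 Å for C5-C8 at the transition state came out 0.05 Å too long, which counts as a hit. On the place of the saddle point along the path: the blind forecast that the transition state would be late does not hold: the transition state is central.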